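`[CH2:7]=[N+:1]=[N-:4].C[C:6]([N+](=O)[O-])=[CH2:9]>>C[C@@:6]1([N+](=O)[O-])[CH2:7][N:1]=[N:4][CH2:9]1`

`[CH2:7]=[N+:1]=[N-:4].CC(=O)N[C:6](C)=[CH2:9]>>CC(=O)N[C@@:6]1(C)[CH2:7][N:1]=[N:4][CH2:9]1`

The two reactions drawn here belong to one class: read from left to right, each is a 1,3-dipolar cycloaddition of a diazo compound to an alkene.

Both reactions share one diazo partner: diazomethane, in which the methylene carbon C7 is doubly bonded to the central nitrogen N1, which carries a positive formal charge, and N1 is doubly bonded to the terminal nitrogen N4, which carries a negative formal charge. Both also share the core of the alkene: a terminal methylene carbon C9 doubly bonded to C6, and a methyl group on C6. In the nitro member and in the acetamido member alike, two bonds form, C7-C6 and N4-C9, and these close a ring. No link between atoms is broken as drawn; C7-N1 drops to a single bond, and C6-C9 drops to a single bond. The one group that differs stands directly on C6, an atom that receives a new bond: the nitro member carries a nitro group there, bonded through its nitrogen, and the acetamido member an acetamido group, likewise bonded through its nitrogen. Each product is a five-membered ring of C6, C7, N1, N4 and C9, with a double bond between the two nitrogens and with C6 bearing the methyl group and the varied group.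

Both levels use one set of geometries, optimised at B3LYP-D3(BJ)/def2-SVP; either member's barrier starts from the separated molecules; no lower barrier is named where the two lie within 1.0 kcal/mol; the kind of energy and the medium stay the same throughout: electronic energy, in the gas phase.

At B3LYP/def2-SVP, the nitro member has a barrier of 16.3 kcal/mol and the acetamido member one of 22.2 kcal/mol: the nitro member has the lower barrier, by 5.9 kcal/mol.

At B3LYP-D3(BJ)/def2-SVP one finds a barrier of 9.6 kcal/mol for the nitro member and of 15.1 kcal/mol for the acetamido member; between the two lies a gap of 5.5 kcal/mol, the nitro member being the lower.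

The nitro member's barrier moves by -6.7 kcal/mol from B3LYP/def2-SVP to B3LYP-D3(BJ)/def2-SVP, the acetamido member's by -7.1 kcal/mol; taken as the acetamido member's barrier less the nitro member's, the gap is +5.9 kcal/mol at B3LYP/def2-SVP and +5.5 kcal/mol at B3LYP-D3(BJ)/def2-SVP, a move of 0.4 kcal/mol.

Taking the counted pairs of the class together, 122 pairs of 139 reactions, a barrier's move has a median size of 7.0 kcal/mol, a gap's move one of 0.5 kcal/mol, and eight of ten gaps move by no more than 1.1 kcal/mol; counted over the 102 pairs whose gap is called at B3LYP/def2-SVP: the same order at B3LYP-D3(BJ)/def2-SVP in 97, the other order in none, too close to call in 5; this pair is one of those counted.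

Should a further pair of this class come up, the gap at B3LYP/def2-SVP stands for the gap at B3LYP-D3(BJ)/def2-SVP, give or take 1.1 kcal/mol in eight cases of ten; against a gap's 0.5 kcal/mol, a barrier's own median move is 7.0 kcal/mol: twice as much or more; these numbers leave aside how near either level comes to the truth.

The gap of this pair moves by 0.4 kcal/mol, which lies within the 1.1 kcal/mol that covers eight cases of ten; the nitro member has the lower barrier at B3LYP/def2-SVP and at B3LYP-D3(BJ)/def2-SVP alike: the order holds.

How often such an estimate holds was counted on some computed cases of the class; for further cases it may hold less often.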